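`O=[N+]([O-])c1ccc([C@H:9]2[CH:5]=[C:2](C(F)(F)F)[O:3]2)cc1>>O=[N+]([O-])c1ccc(/[CH:9]=[CH:5]/[C:2](C(F)(F)F)=[O:3])cc1`

`FC(F)(F)[C:2]1=[CH:5][C@@H:9](C2CC2)[O:3]1>>FC(F)(F)[C:2](/[CH:5]=[CH:9]/C1CC1)=[O:3]`

The pair shown is made of two reactions of a single class: from left to right as drawn, a four-electron ring opening of a 2H-oxete each time.

Same core in both, so I'll write it down once. The left-hand side of the 4-nitrophenyl member and of the cyclopropyl member is a four-membered ring of O3, C2, C5 and C9, with a double bond between C2 and C5, the trifluoromethyl group on C2, and O3 joined to both C2 and C9. The right-hand side of each is an open chain: C2 is now a ketone carbon carrying the trifluoromethyl group, C5 comes next, and C9 stands at the end of the chain.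

Bond changes, left to right, are identical for the two. O3-C9 breaks, so the ring is gone. O3-C2 rises to a double bond. C5-C9 rises to a double bond. C2-C5 drops to a single bond.

The one thing that differs is the group on C9: 4-nitrophenyl in the 4-nitrophenyl member, cyclopropyl in the cyclopropyl member. Note the position: it sits directly on an atom whose bonds change, on both sides of the arrow. On the left, C9 is a ring carbon bearing the group and bonded to O3. On the right, C9 is a double-bonded chain-end carbon bearing the group. The attachment atom is a benzene ring carbon in one member and a three-membered ring carbon in the other. The nitro group stands para to that benzene carbon, further off from the atoms whose bonds change.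

Either member's reaction energy is a difference between the reactant and the product, each at its lowest located minimum: right-hand side less left-hand side; the four numbers rest on the structures optimised at B3LYP-D3(BJ)/def2-SVP; only the level changes; the reaction energies stay electronic and in the gas phase; reaction energies are ranked with their signs, the more negative being the lower, and not ranked at 1.0 kcal/mol or less apart.

Taken at B3LYP/def2-SVP, the reaction energy is -32.2 kcal/mol in the 4-nitrophenyl member's case and -30.5 kcal/mol in the cyclopropyl member's, so that the 4-nitrophenyl member lies 1.7 kcal/mol lower.

The 4-nitrophenyl member has a reaction energy of -32.2 kcal/mol at B3LYP-D3(BJ)/def2-SVP, the cyclopropyl member one of -30.8 kcal/mol; the two differ by 1.4 kcal/mol, with the 4-nitrophenyl member the lower.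

On paper, the cyclopropyl member's reaction forwards and the 4-nitrophenyl member's backwards add up to an exchange, whose energy is the cyclopropyl member's reaction energy less the 4-nitrophenyl member's.

On going from B3LYP/def2-SVP to B3LYP-D3(BJ)/def2-SVP the reaction energy of the 4-nitrophenyl member shifts by 0.0 kcal/mol, the one of the cyclopropyl member by -0.3 kcal/mol; the difference reads +1.7 kcal/mol at B3LYP/def2-SVP and +1.4 kcal/mol at B3LYP-D3(BJ)/def2-SVP and so changes by 0.3 kcal/mol.

The count for this class covers 368 pairs built from 264 reactions: one reaction energy shifts by 0.6 kcal/mol and a pair's difference by 0.3 kcal/mol (median sizes); in eight pairs out of ten the difference changes by 0.6 kcal/mol at most; a lower member can be named at B3LYP/def2-SVP in 310 pairs: at B3LYP-D3(BJ)/def2-SVP the same member is lower in 297, the other in none, and the call is too close in 13; this pair was itself counted.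

If a further pair from the class is to be judged, estimate the difference at B3LYP-D3(BJ)/def2-SVP by the one at B3LYP/def2-SVP; eight times out of ten the two lie within 0.6 kcal/mol; of the 310 ranked pairs the ranking survives in 297; single reaction energies are shifted at least twice as much, 0.6 kcal/mol against 0.3 kcal/mol in the median; the accuracy of either level is not what these counts test.

Held against that rule, this pair's difference changes by 0.3 kcal/mol, within the rule's 0.6 kcal/mol; the 4-nitrophenyl member stays the lower member, at B3LYP/def2-SVP and at B3LYP-D3(BJ)/def2-SVP.

How often such an estimate holds was counted on some computed cases of the class; for further cases it may hold less often.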